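Take the reaction as drawn, and keep your eye on the groups that sit at its reacting atoms: `C[CH2:4][CH:2]=O.N[CH:3](N)N>>N[C:3](N)(N)[CH:2]=O.C[CH3:4]`. In this step a carbon-carbon bond forms, a carbon-hydrogen bond forms, a carbon-carbon bond breaks and a carbon-hydrogen bond breaks; the steps of its class, steps that start from two molecules, taken from a public data set and computed anew, all share this pattern of bonds between the same elements. In the steps of one class the same bonds change and the same ones share an atom; the members have at most 10 non-hydrogen atoms.

Now read the two molecules, starting with `C[CH2:4][CH:2]=O`, an aldehyde with a chain of three carbons. What does C2 carry? It is the aldehyde carbon, so it bears the oxygen through a double bond, its own hydrogen, and C4. Right beside it stands C4, a methylene carbon that bears two hydrogens and the methyl group. And the partner, `N[CH:3](N)N`? It has one carbon, C3, and on that carbon sit three amino groups and one hydrogen, H3. Neither molecule carries a formal charge. Which bonds change, then? Look at C2: C4-C2 breaks and C3-C2 forms. Look at H3: C3-H3 breaks and H3-C4 forms. That makes two bonds broken and two formed, and at the saddle point C2, C3, H3 and C4 make up a ring of four atoms. What is new in the products? C3 now bears the formyl group beside its three amino groups, and C4 now bears the former H3, which gives ethane, `CC`.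

B3LYP-D3(BJ)/def2-SVP, gas phase, for energies, geometries and harmonic frequencies alike; in this class two molecules meet at the saddle point, and both barriers count from the separated molecules. No vibration is ever at rest; what all of them keep at absolute zero is the zero-point energy, and its change enters the barrier. -1.7 kcal/mol: that is the correction of this step, whose barrier is 69.6 kcal/mol in electronic energy and 67.9 kcal/mol with zero-point energy. 85 steps counted for the class: a median correction of -1.5 kcal/mol, four in five between -2.5 kcal/mol and -0.6 kcal/mol; this step's correction lies inside that range. With only the electronic barrier of a further step in hand: take off 1.5 kcal/mol, keep 1.0 kcal/mol as margin; at least four of five counted steps lay inside. The rule's answer for this step is 68.1 kcal/mol, the calculated barrier 67.9 kcal/mol; they part by 0.2 kcal/mol: inside the margin. This step's electronic barrier is better taken from ωB97M-V/def2-TZVP, which on the same geometries gives 80.9 kcal/mol.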